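Which bonds change between the two sides of the step `N#C[C:8]1=[C:4](c2cccc(Cl)c2)[C@H:9]2O[C@@H:1]1[CH:6]=[CH:7]2>>N#C[c:8]1[c:4](-c2cccc(Cl)c2)[cH:9]o[cH:1]1.[CH:7]#[CH:6]`, and what margin does a further step of its class call for?

A cyano group sits on C8 and a chlorophenyl group on C4, with the chlorine meta to the ring carbon bonded to C4; these two alkene carbons are the direct neighbours of C1 and C9, the bridgehead carbons at which bonds break. The step drawn here, read from left to right, is a retro-Diels-Alder loss of an alkyne from a 7-oxanorbornadiene to a furan.

The reactant `N#C[C:8]1=[C:4](c2cccc(Cl)c2)[C@@H:9]2[CH:7]=[CH:6][C@H:1]1O2` is bicyclic: its six-membered carbon ring runs C1, C8, C4, C9, C7, C6, and one oxygen atom bridges C1 and C9. Its two carbon-carbon double bonds are C4-C8 and C6-C7. On the left, C1 has as neighbours C8, C6, the oxygen and one hydrogen, and C9 has C4, C7, the oxygen and one hydrogen. C6 and C7 carry one hydrogen each.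

The right side holds two molecules. The furan `N#C[c:8]1[cH:1]o[cH:9][c:4]1-c1cccc(Cl)c1` has a five-membered ring of the oxygen with C1, C8, C4 and C9, and it bears its cyano and chlorophenyl groups on the adjacent carbons C8 and C4. The other molecule, `[CH:7]#[CH:6]`, is acetylene, built from C6, C7 and their hydrogens.

Two bonds break: C9-C7 and C1-C6. No pair of atoms is newly bonded on the right. In the drawn furan, C9-C4 rises to a double bond, and C8-C1 rises to a double bond as well. C4-C8 drops to a single bond. C6-C7 rises to a triple bond.

A reaction energy is the difference between the separate, relaxed molecules of the two sides; one set of geometries, optimised at B3LYP-D3(BJ)/def2-SVP, serves both levels; electronic energies in the gas phase are used throughout. From B3LYP-D3(BJ)/def2-SVP to B3LYP-D3(BJ)/def2-TZVP this step's reaction energy goes from 19.5 kcal/mol to 15.1 kcal/mol; that is a shift of -4.4 kcal/mol. Over 242 counted steps of this class, the same change of level shifts the reaction energy by -4.5 kcal/mol in the median, by -6.1 kcal/mol to -3.8 kcal/mol in eight of ten; this step is among those counted and lies inside that span. For a further step in this class, the reaction energy at B3LYP-D3(BJ)/def2-TZVP is estimated as the one at B3LYP-D3(BJ)/def2-SVP less 4.5 kcal/mol; the margin is 1.6 kcal/mol, that span's farthest reach from its median; such a margin covers the move from one level to the other and says nothing of the error left at the second. Applied to this step, the rule turns 19.5 kcal/mol into 15.0 kcal/mol (less 4.5 kcal/mol); at B3LYP-D3(BJ)/def2-TZVP the calculation gives 15.1 kcal/mol, a gap of 0.1 kcal/mol, inside the margin.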